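The case under discussion is a single step, drawn as `Cc1cc(C)cc2c1n[c:8]([nH]2)[CH2:3].c1ccc(S(=O)([CH:6]=[CH2:1])=O)cc1>>c1(S([CH:6][CH2:1][CH2:3][c:8]2nc3c(cc(cc3C)C)[nH]2)(=O)=O)ccccc1`. On seeing these structures the forecaster thought of a radical at C3 much like a benzylic one. It reasoned that this radical should be strongly delocalised into the imine-like carbon-nitrogen unit and the fused ring system. The forecaster concluded that bond formation at C3 would give up substantial stabilisation. It expected the unpaired electron to end up on C6 next to the sulfonyl group. It reasoned that a sulfonyl group should stabilise an adjacent radical only modestly, so the new radical would repay comparatively little. The forecaster argued that the step should release energy because a sigma bond would replace a pi bond, but it expected less release than for a simple alkyl radical. It expected a transition state that was not especially early. The forecaster expected some polar assistance too: the heteroaryl radical should donate charge toward the sulfone. It reasoned that the two partners would lose some of their mutual attraction at the transition state. It assumed that the entropy change would be small because the two partners would be associated, and it judged that the tightening of soft modes would add a little free energy. The forecaster concluded with one figure for the free energy barrier and one for the C3-C1 distance at the transition state.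

The drawing shows an addition of a carbon radical to an alkene bearing an acceptor group.

The origin of both geometries and energies is OrbMol v2, which is a neural network potential.

The measure is gas-phase free energy (298 K and 1 atm, Grimme's treatment of low modes), from the complex of both partners.

The computation finds an 11.7 kcal/mol barrier for this addition. The blind forecast of 13.0 kcal/mol for the barrier lies 1.3 kcal/mol over the calculated value. For the same step the computed energies show a -10.2 kcal/mol reaction energy, from one end of the path to the other. The start is one located arrangement of the partners, in one conformer, which need not be the lowest.

The geometries come next, and the drawings say which atoms to watch. The phenyl vinyl sulfone carries its sulfonyl group on C6, and C1 is its terminal methylene carbon. In the drawn product C3 is joined to C1, C1-C6 becomes single and the unpaired electron sits on C6. In the reactants the optimised geometry has a C1-C6 distance of 1.32 Å at the path's start and a C8-C3 distance of 1.38 Å at the reactant end of the path. The product shows C1-C6 of length 1.49 Å at the product end and a C8-C3 distance of 1.49 Å at the end of the path, beside C3-C1 of length 1.55 Å at the path's end. At the saddle point the structure has C1-C6 at 1.36 Å in the transition state and a C8-C3 distance of 1.42 Å at the transition state. The new bond appears in that structure with C3-C1 at 2.16 Å at the saddle point. The forecast of 2.23 Å for C3-C1 is 0.07 Å longer than the calculated value. The potential imitates ωB97M-V/def2-TZVPD.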